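Which bonds have to be made and broken in `[CH:1]#[N+:5][O-:7].CS(=O)(=O)/[N:3]=[CH:9]/C>>CS(=O)(=O)[N:3]1[CH:1]=[N:5][O:7][C@@H:9]1C`, what barrier does this step have at two levels of calculation, and what does that say for a next step of its class?

As drawn, from left to right, this step is a 1,3-dipolar cycloaddition of a nitrile oxide to an imine.

Two bonds have to be made, C1-N3 and O7-C9, and no link between two atoms has to be broken outright. Two further bonds change as drawn: C1-N5, a triple bond in the reactant, drops to a double bond, and N3-C9 drops to a single bond.

The nitrile oxide carries a hydrogen as its sole substituent. That hydrogen stands on C1, which is triply bonded to N5. N5 bears the formal positive charge, and O7, bonded to N5, bears the formal negative charge. In the imine, N3 is doubly bonded to C9. N3 carries a methanesulfonyl group, a sulfur with two oxygens and a methyl group on it, and C9 carries a methyl group and a hydrogen.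

The ends of the chain C1, N5, O7 are the atoms that take up the imine: C1 bonds to the nitrogen N3, and O7 bonds to the carbon C9. At the saddle point the reacting atoms form a ring of five atoms.

The product holds a five-membered ring with two carbons, two nitrogens and one oxygen in it, and the formal charges are gone. N3 now bears three single bonds, one of them to the methanesulfonyl group. C9 now bears O7, N3, its methyl group and its hydrogen, and it is a stereocentre, drawn in one configuration.

On geometries from B3LYP-D3(BJ)/def2-SVP throughout: electronic energies in the gas phase, with barriers from the separated molecules.

From B3LYP/def2-SVP to B3LYP-D3(BJ)/def2-SVP this step's barrier goes from 13.8 kcal/mol to 7.0 kcal/mol: by -6.8 kcal/mol.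

Eight of ten of the 57 steps of its class computed alike show a move between -9.2 kcal/mol and -5.7 kcal/mol, with a median of -7.9 kcal/mol: this step lies inside that span.

The barrier at B3LYP/def2-SVP with the class's median added came within 2.2 kcal/mol of the barrier at B3LYP-D3(BJ)/def2-SVP in eight of ten or more of these steps: allow for as much on a next step of the class.

This step's own sum, 5.9 kcal/mol, misses its barrier at B3LYP-D3(BJ)/def2-SVP by 1.1 kcal/mol: within the allowance; without the median added the miss is 6.8 kcal/mol; this step is itself among the 57 steps counted.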